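`C1CCC([C@@H:7]2[CH:3]=[CH:9][CH2:6][N:1]=[N:4]2)C1`

The bonds to break are C7-N4 and C6-N1, in the reaction as drawn: `C1CCC([C@@H:7]2[CH:3]=[CH:9][CH2:6][N:1]=[N:4]2)C1>>C1CCC(/[CH:7]=[CH:3]\[CH:9]=[CH2:6])C1.[N:4]#[N:1]`. As drawn, from left to right, this step is a retro-Diels-Alder loss of dinitrogen from a 3,6-dihydropyridazine to a diene.

What is the reactant? It is a six-membered ring of four carbons and two nitrogens. A double bond joins N1 and N4, and another joins C3 and C9. N4 is bonded to C7, and N1 to C6.

What sits at the two carbons that lose nitrogen? C7 is a stereocentre with one hydrogen and a cyclopentyl group. C6 is a methylene carbon with two hydrogens.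

What do the products look like? N1 and N4 leave as dinitrogen, their bond drawn triple. The carbons C7, C3, C9 and C6 form the open chain of the diene. C7-C3 rises to a double bond, C9-C6 rises to a double bond, and C3-C9 drops to a single bond. The C7-C3 double bond is drawn cis, with the cyclopentyl group and C9 on the same side. C6 ends as a terminal methylene.

All barriers rest on electronic energies from B3LYP-D3(BJ)/def2-SVP; the zero of every barrier is the reactant at its lowest located minimum; every structure stays as optimised in the gas phase; a solvent model changes the energy alone. In the gas phase this step's barrier is 12.1 kcal/mol; in a conductor-like polarizable continuum model of toluene it is 13.3 kcal/mol, a shift of +1.2 kcal/mol with the change of medium. Taking the 345 counted steps of the class together, the median of the shifts is +1.0 kcal/mol, and +0.5 kcal/mol to +1.2 kcal/mol is the span of eight in ten; this step is one of the counted; it lies at the upper edge of that span. Where a further step of this class comes in, the estimate of the barrier in the conductor-like model of toluene is the value in the gas phase plus 1.0 kcal/mol, the margin being 0.5 kcal/mol, the farthest that the span runs from its median; that margin is on the change of medium alone. Carried out on this step, the rule gives 12.1 kcal/mol plus 1.0 kcal/mol, that is 13.1 kcal/mol, beside 13.3 kcal/mol computed in the conductor-like model of toluene, and that leaves 0.2 kcal/mol, inside the margin; without the 1.0 kcal/mol of the rule the gap is 1.2 kcal/mol.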